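Which bonds have to be made and broken in `C[C:8]#[N+:7][N-:3]/[CH:2]=[C:9](/C(F)F)[CH3:5]>>C/[CH:8]=[N:7]/[N:3]=[CH:2]\[C:9](C(F)F)=[CH2:5]`? H5-C8 has to form and H5-C5 has to break. The step drawn here, read from left to right, is a [1,6] shift of hydrogen from a methyl group, cis to the dipole on the far carbon of the vinyl group, to the nitrile carbon of an N-vinyl nitrile imine, giving an azine. This shift is one of two rival steps of this nitrile imine, and this calculation does not show it to beat the other, ring closure to a 4H-pyrazole. What do you see in the reactant? C8 carries a methyl group and a triple bond to N7, which bears the formal positive charge. N3, bonded to N7, bears the formal negative charge and is joined to C2, which holds one hydrogen. C2 has a double bond to C9, and C9 carries the difluoromethyl group and C5, the methyl carbon that holds H5. Where does H5 end up? On C8, which then bears the former H5 beside its methyl group. What is new in the azine? C5 is now a methylene end: C5-C9 rises to a double bond, C9-C2 drops to a single bond and C2-N3 rises to a double bond. N7-C8 is drawn double there, and both formal charges are gone. Both barriers are electronic energies in the gas phase, counted from the reactant at its lowest located minimum, on geometries from B3LYP-D3(BJ)/def2-SVP. The barrier of this step: 29.0 kcal/mol at B3LYP/def2-SVP; 26.4 kcal/mol at B3LYP-D3(BJ)/def2-SVP; the move, -2.6 kcal/mol. For that change the class's median is -2.5 kcal/mol over 99 steps computed alike; eight of ten lie between -3.3 kcal/mol and -0.9 kcal/mol; this step lies inside that span. For a next step computed alike, put the B3LYP-D3(BJ)/def2-SVP barrier at the B3LYP/def2-SVP barrier plus the class's median, allowance 1.6 kcal/mol: among the steps counted the allowance covered eight of ten or more. Left as they are, this step's two barriers are 2.6 kcal/mol apart; the sum with the median is 26.5 kcal/mol, 0.1 kcal/mol the distance left: within the allowance. This step is not among the 99 steps counted.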